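What exactly changes in this step, atom by atom, and how does it stand among the other steps of its class?

Start from the drawing, `C[BH-:1](C)/[O+:8]=[CH:5]/Cc1cccc(F)c1>>C[B:1](C)[O:8][CH2:5]Cc1cccc(F)c1`, and from what sits on its reacting atoms: B1 carries two methyl groups and H1, O8 stands between B1 and C5, and C5 carries one hydrogen and a methylene group leading to a meta-fluorophenyl ring.

The step drawn here, read from left to right, is a hydride shift from boron to carbon in the Lewis adduct of a borane and a carbonyl compound.

On the left stands a single molecule, built from dimethylborane and an aldehyde, with four neighbours on B1, a formal negative charge on B1, a formal positive charge on O8, and C5-O8 drawn as a double bond. On the right stands a single neutral molecule, an alkoxyborane. Its B1 has three neighbours, the two methyl groups and O8, and its O8 carries a chain of two carbons, C5 and the methylene group, that ends at the ring.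

H1 passes from B1 to C5. The new bond on the product side is H1-C5, and the bond that is gone is B1-H1. C5-O8 drops to a single bond. C5 ends up with two hydrogens, the former H1 and the one it already had.

Both levels are run on one set of geometries, from B3LYP-D3(BJ)/def2-SVP; reaction energies are differences between the reactant and the product, each at its lowest located minimum; all energies are electronic energies in the gas phase. For this step the calculation gives a reaction energy of -51.3 kcal/mol at M06-2X/def2-TZVP and of -49.0 kcal/mol at ωB97M-V/def2-TZVP; the shift is +2.3 kcal/mol. In this class, with 253 steps counted, shifts run from +1.8 kcal/mol to +2.6 kcal/mol in eight cases of ten, with a median of +2.2 kcal/mol; this step is among those counted and lies inside that span. With a further step of this class in hand, add 2.2 kcal/mol to the value at M06-2X/def2-TZVP, and the result estimates that step's reaction energy at ωB97M-V/def2-TZVP, allowing 0.4 kcal/mol (how far that span reaches from its median); what the margin covers is the shift's spread among the counted steps, not the error of either level. This step by the rule: -51.3 kcal/mol plus 2.2 kcal/mol comes to -49.1 kcal/mol; the calculation at ωB97M-V/def2-TZVP has -49.0 kcal/mol; the two values lie 0.1 kcal/mol apart, inside the margin.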